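Question: for the addition of `ClC#[N+][N-]c1ccccc1` to `C=CC=O`, follow the ring closure along its computed path and say where the transition state lies, what the barrier is, and in what order the two new bonds change.

Start at the reactant end, with the two molecules still separate and every bond as drawn. With labels they read `Cl[C:1]#[N+:5][N-:3]c1ccccc1` and `O=C[CH:8]=[CH2:2]`. In the three-atom partner, C1 carries the chlorine and is drawn with a triple bond to N5, which bears the formal positive charge. N5 is joined to N3, which bears the formal negative charge and the phenyl ring. In the other partner, the methylene carbon C2 is double-bonded to C8, and C8 carries the aldehyde group.

The product is `O=C[C@@H:8]1[N:3](c2ccccc2)[N:5]=[C:1](Cl)[CH2:2]1`. Comparing the two sides gives the list of changes. C1-C2 forms, N3-C8 forms, and C1, C2, C8, N3 and N5 thereby make up a five-membered ring. C2-C8 drops to a single bond, and C1-N5 drops from a triple to a double bond. In the product the chlorine still sits on C1, the phenyl ring still on N3, and the aldehyde group on C8, next to the ring nitrogen N3. In the transition state, the calculation labels the aldehyde carbonyl group s-trans to the reacting C2-C8 double bond.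

Three things are open. Where on the path does the transition state lie? How high is the barrier? Do the carbon-carbon bond and the nitrogen-carbon bond change at one pace or one after the other?

Two conventions are needed for the walk along the path. On energy, energies are given in electronic energy at B3LYP-D3(BJ)/def2-SVP in the gas phase, unless something else is named, and a barrier is counted from the complex of the two partners. On bonding, the bond orders are of Wiberg's kind, in the IAO basis.

Look now at the two gaps that have to close, from C1 to C2 and from N3 to C8, near the start of the stretch. In the computed path, 3% into the stretch of the path in which the bonds change, the electronic energy at B3LYP-D3(BJ)/def2-SVP in the gas phase stands at 1.1 kcal/mol above the complex of the two partners; C1-C2 is 2.63 Å long (bond order 0.10), N3-C8 is 2.75 Å long (0.05).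

The next thing to ask is where the top of the energy profile is found. According to the calculation, the transition state comes at 21% of the stretch of the path in which the bonds change. The height of that top is a 1.5 kcal/mol barrier in electronic energy above the complex of the two partners at B3LYP-D3(BJ)/def2-SVP in the gas phase. A single-point energy on the same geometry gives a 4.0 kcal/mol barrier in electronic energy above the complex of the two partners at ωB97M-V/def2-TZVP//B3LYP-D3(BJ)/def2-SVP in the gas phase.

Beyond the top, the same two contacts are the ones to watch, each with its length and its bond order, and beside them the energy relative to the complex. Near the middle of the stretch, 51% into the stretch of the path in which the bonds change, the electronic energy at B3LYP-D3(BJ)/def2-SVP in the gas phase stands at 6.3 kcal/mol below the complex of the two partners; C1-C2 is 1.93 Å long (bond order 0.65), N3-C8 is 2.34 Å long (0.34).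

What remains is the question of sequence, and the markers for it are the places where each new bond is midway through its own change. For the carbon-carbon contact, C1-C2 reaches half of its change at 43% of the stretch of the path in which the bonds change. For the nitrogen-carbon contact, N3-C8 reaches half of its change at 66% of that stretch. On the shape of the profile, the path runs in one stage. As for the sequence of the two closures, along the path C1-C2 changes before N3-C8.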